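`CC[C:4]#[N+:6][O-:3].Fc1cc(F)cc([C:1]#[N:8])c1`

Let's begin with what stays the same in both reactions. The partner is `[N:8]#[C:1]c1cc(F)cc(F)c1` each time, and its two reacting atoms are the carbon C1 and the nitrogen N8, joined by a triple bond. Facing it is a chain of three atoms, C4, N6 and O3. You can see the whole step in the ethyl case: `CC[C:4]#[N+:6][O-:3].Fc1cc(F)cc([C:1]#[N:8])c1>>CC[c:4]1[n:6][o:3][c:1](-c2cc(F)cc(F)c2)[n:8]1`. Two bonds form, C4-N8 and O3-C1, and the product carries a five-membered ring that holds C4, N6, O3, C1 and N8.

So what changes? Only the group on C4. In `CC[C:4]#[N+:6][O-:3]` that group is ethyl, and in `[CH:4]#[N+:6][O-:3]` it is hydrogen. Notice where it sits: directly on an atom that gains a bond, the new bond C4-N8. That leaves you with some open questions. What happens to the barrier? What happens to the charges on the atoms of that new bond? How evenly do the two forming bonds change?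

Take the barrier to begin with. Unless something else is named, barriers are counted from the separated molecules and given in electronic energy, in the gas phase, at ωB97M-V/def2-TZVP//B3LYP-D3(BJ)/def2-SVP. With the two groups side by side, going from the hydrogen member to the ethyl member lowers the barrier in electronic energy above the separated molecules at ωB97M-V/def2-TZVP//B3LYP-D3(BJ)/def2-SVP in the gas phase by 3.9 kcal/mol, from 15.4 kcal/mol to 11.5 kcal/mol. Set beside that, the barrier in electronic energy above the separated molecules at B3LYP-D3(BJ)/def2-SVP in the gas phase for the hydrogen member, 11.9 kcal/mol, is higher than that for the ethyl member, 8.4 kcal/mol.

Now you can look at each transition state. The bond orders are of Wiberg's kind, in the IAO basis and the charges are IAO charges, at B3LYP-D3(BJ)/def2-SVP. In the optimised structures, the transition state is early in both members. What charge sits on C4, the atom carrying the group? The charge on C4 at the transition state of the ethyl member, 0.13 e, is more positive than that at the transition state of the hydrogen member, -0.05 e. Next, consider the forming bonds and the other end of the ring. The two members are about the same in the mean share of their change in bond order that the two forming bonds have made, the charge on O3 and the charge on C1, all at the transition state. How evenly do the bonds change? The synchronicity at the transition state of the hydrogen member, 0.77, is smaller than that at the transition state of the ethyl member, 0.89. And where does the step end? The reaction energy in electronic energy between the separate, relaxed molecules of the two sides at ωB97M-V/def2-TZVP//B3LYP-D3(BJ)/def2-SVP in the gas phase for the hydrogen member, -61.3 kcal/mol, is higher than that for the ethyl member, -62.5 kcal/mol.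

That leaves N8, the atom receiving the new bond from C4. What charge does it carry? The charge on N8 at the transition state of the ethyl member, -0.27 e, is more negative than that at the transition state of the hydrogen member, -0.23 e. Does that charge go along with the barrier here?

In this pair the lower barrier in electronic energy above the separated molecules at ωB97M-V/def2-TZVP//B3LYP-D3(BJ)/def2-SVP in the gas phase goes with the more negative charge on N8 at the transition state.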